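How high does this step climb, and what do its bonds do on the way: `CC(C)O[c:7]1[c:11]([O:3][CH2:12][CH:6]=[CH2:5])[cH:13][cH:10][cH:9][cH:4]1>>CC(C)O[C@@:7]1([CH2:5][CH:6]=[CH2:12])[C:11](=[O:3])[CH:13]=[CH:10][CH:9]=[CH:4]1`?

Good question; begin with the drawing. In the reactant, a six-membered carbon ring carries two ether groups on neighbouring atoms. C7 bears the isopropoxy group, and C11 bears O3. O3 is tied to the allyl chain through C12, and that chain runs on to C6 and ends at the methylene carbon C5. In the drawn product, C7 bears the isopropoxy group and the chain, now tied through C5, and C11 is a carbonyl carbon. So C7-C5 forms and O3-C12 breaks. C11-O3 rises to a double bond, C12-C6 rises to a double bond, and C6-C5 drops to a single bond.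

The step drawn here, read from left to right, is a Claisen-type [3,3]-sigmatropic rearrangement of an allyl vinyl or allyl aryl ether, sulfide or amine.

From the structures alone, one would expect a fairly demanding step. The forecaster thought that the isopropoxy group on C7 would raise the barrier. The forecaster argued that the aryl ring would stabilise a partial positive charge on the allyl fragment, so O3-C12 should change before C7-C5; that premise is mistaken, as the ring is conjugated with O3, not with the allyl fragment, and would stabilise a partial negative charge on that oxygen. The forecaster concluded that the transition state should be late because the dearomatized product would lie uphill. The forecaster pictured one event with a single saddle point and no intermediate, and it thought the path would run in one stage.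

Turning to the energies, here the level is B3LYP-D3(BJ)/def2-SVP in the gas phase, energies are told in electronic energy and a barrier is measured from the minimum at the reactant end of the path, save where something else is named. For the bonds, the charges are IAO charges and the bond orders are of Wiberg's kind, in the IAO basis.

Take C7-C5 and O3-C12 as the two bonds to watch: the point at 25% of the stretch of the path in which the bonds change has an electronic energy at B3LYP-D3(BJ)/def2-SVP in the gas phase of 24.6 kcal/mol above the minimum at the reactant end of the path, with 2.53 Å for C7-C5 (bond order 0.10), 1.89 Å for O3-C12 (0.57).

Where does the transition state lie? The transition state is reached at 56% of the stretch of the path in which the bonds change. And what do C7-C5 and O3-C12 look like at that saddle point? The point at 56% of the stretch of the path in which the bonds change has an electronic energy at B3LYP-D3(BJ)/def2-SVP in the gas phase of 31.2 kcal/mol above the minimum at the reactant end of the path, with 2.25 Å for C7-C5 (bond order 0.33), 2.30 Å for O3-C12 (0.21).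

How high is the saddle point? The calculation gives a 38.4 kcal/mol barrier at ωB97M-V/def2-TZVP//B3LYP-D3(BJ)/def2-SVP in the gas phase, in electronic energy, above the minimum at the reactant end of the path. Beside it stands a 31.2 kcal/mol barrier at B3LYP-D3(BJ)/def2-SVP in the gas phase, in electronic energy, above the minimum at the reactant end of the path. The blind forecast of 33.0 kcal/mol for the barrier in electronic energy above the minimum at the reactant end of the path at B3LYP-D3(BJ)/def2-SVP in the gas phase turned out 1.8 kcal/mol too high, which counts as a hit.

As for its place on the path, the blind forecast that the transition state would be late does not hold: early or late is judged here by the bond orders: on average the two forming and breaking bonds have come 57% of their way at the transition state (early under 40%, late over 60%), which makes it central; the place on the way, in per cent of the stretch, is a second measure.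

Do the two bonds change together or one after the other? O3-C12 reaches half of its change at 33% of the stretch of the path in which the bonds change, and C7-C5 reaches half of its change at 67% of that stretch. At the transition state, C7-C5 is less advanced than O3-C12. The blind forecast that O3-C12 would change before C7-C5 along the path holds: along the path C7-C5 lags behind O3-C12.

How many stages does the path have? The forecast that the path would run in one stage holds: the path has a single stage.

Return to the same two bonds, C7-C5 and O3-C12: the point at 98% of the stretch of the path in which the bonds change has an electronic energy at B3LYP-D3(BJ)/def2-SVP in the gas phase of 20.6 kcal/mol above the minimum at the reactant end of the path, with 1.65 Å for C7-C5 (bond order 0.83), 2.63 Å for O3-C12 (0.03).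

The point at 98% of that stretch is not the path's end: its energy stands 7.1 kcal/mol above the minimum at the product end of the path. The step has a reaction energy of 13.5 kcal/mol at B3LYP-D3(BJ)/def2-SVP in the gas phase, in electronic energy, between the minima at the two ends of the path.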